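Exam question: for the step `CC(C)(C1CCC1)[C:4]#[CH:2].C[S:5][OH:6]>>CC(C)(C1CCC1)/[CH:4]=[CH:2]/[S@:5](C)=[O:6]`, which bonds change, how does the path run from the reactant end to the product end, and how high is the barrier?

Answer. The alkyne `CC(C)(C1CCC1)[C:4]#[CH:2]` has C2 at its end, with one hydrogen on it, and C4 next to it. C4 sits on a quaternary carbon. That carbon bears two methyl groups and a cyclobutyl ring, a ring of four carbons. The sulfenic acid `C[S:5][OH:6]` has S5 between a methyl group and O6, and O6 carries H6. In the vinyl sulfoxide `CC(C)(C1CCC1)/[CH:4]=[CH:2]/[S@:5](C)=[O:6]`, S5 is bonded to C2 and keeps its methyl group, O6 is drawn double to S5, and the former H6 sits on C4. Read from these drawings, C4-H6 forms, C2-S5 forms and O6-H6 breaks. C4-C2 is drawn triple on the left and double on the right. The atoms at stake are C4, C2, S5, O6 and H6. As drawn, from left to right, this step is a syn addition of a sulfenic acid to an alkyne over five centres, giving the vinyl sulfoxide.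

Now the path, from the reactant end onward. Unless something else is named, an energy here is an electronic energy at B3LYP-D3(BJ)/def2-SVP in the gas phase and a barrier is counted from the complex of the two partners. By bond order is meant the Wiberg bond order in the IAO basis, by charge the IAO charge. Watch H6 and its two neighbours, O6 and C4, and also the pair C2 and S5. In the calculation, the point at 1% of the stretch of the path in which the bonds change has an electronic energy at B3LYP-D3(BJ)/def2-SVP in the gas phase of 8.4 kcal/mol above the complex of the two partners, with 1.94 Å for C4-H6 (bond order 0.06), 2.81 Å for C2-S5 (0.07), 0.99 Å for O6-H6 (0.79).

Where on this stretch does the transition state lie? The transition state comes at 45% of the stretch of the path in which the bonds change. How far have the changing bonds come there? At the transition state the three forming and breaking bonds stand, on average, at 41% of their change in bond order; under 40% counts as early and over 60% as late, so it is central; the per cent of the stretch measures something else, the place on the way. How high is that transition state? The climb to it comes out as a barrier of 19.5 kcal/mol at B3LYP-D3(BJ)/def2-SVP in the gas phase, in electronic energy, above the complex of the two partners. Beside it stands a barrier of 22.8 kcal/mol at ωB97M-V/def2-TZVP//B3LYP-D3(BJ)/def2-SVP in the gas phase, in electronic energy, above the complex of the two partners.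

The path runs in one stage. Do O6-H6 and C4-H6, the two bonds at H6, change one after the other or side by side? Along the path O6-H6 and C4-H6 change together. And how do those two bonds stand at the transition state? At the transition state, O6-H6 and C4-H6 are about equally far along. Where does each of the three bonds pass the midpoint of its change? C4-H6 reaches half of its change at 47% of the stretch of the path in which the bonds change, C2-S5 reaches half of its change at 47% of that stretch, and O6-H6 reaches half of its change at 47% of that stretch.

Next, the atoms to look at are C2, S5 and H6. On the computed path, the point at 97% of the stretch of the path in which the bonds change has an electronic energy at B3LYP-D3(BJ)/def2-SVP in the gas phase of 5.8 kcal/mol below the complex of the two partners, with 1.10 Å for C4-H6 (bond order 0.86), 1.88 Å for C2-S5 (0.83), 1.86 Å for O6-H6 (0.06). The path goes on beyond the point at 97% of that stretch: the energy there is still 8.6 kcal/mol above the minimum at the product end of the path. The calculation gives a reaction energy of -14.4 kcal/mol at B3LYP-D3(BJ)/def2-SVP in the gas phase, in electronic energy, between the minima at the two ends of the path. A basis as small as def2-SVP describes oxidised sulfur poorly. B3LYP-D3(BJ)/def2-SVP puts this step's reaction energy too high: on the same geometries ωB97M-V/def2-TZVP gives -22.8 kcal/mol.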